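Before trusting any number, what do the structures themselves show? The reaction as drawn is `FC(F)[CH2:4][OH:8].COc1cccc([C:7](C(F)F)=[O:9])c1>>FC(F)[CH:4]=[O:8].COc1cccc([C@@H:7](C(F)F)[OH:9])c1`. On the left, C4 carries a difluoromethyl group and the hydroxyl oxygen O8, while C7 carries another difluoromethyl group, the carbonyl oxygen O9 and a ring with a methoxy group. Which bonds have to change? H4 moves from C4 to C7, and H8 moves from O8 to O9. H4-C4 and O8-H8 break, H4-C7 and H8-O9 form, C4-O8 rises to a double bond and C7-O9 drops to a single bond. As drawn, from left to right, this step is an uncatalysed transfer of two hydrogens from an alcohol to a carbonyl group.

What could one expect from the drawing alone? The forecaster reasoned that no metal or Lewis acid would organise the transfer, so the step should be slow. The forecaster argued that the difluoromethyl group beside C7 should help the transfer and that the one beside C4 should cancel that help. For the two ends of the step, the forecaster reasoned that turning an alcohol into an aldehyde should cost more than turning a ketone into an alcohol would repay. The forecaster thought that the ring conjugation lost from the ketone should add to that cost. The forecaster assumed that the fluorine effects of the two sides would largely balance. The forecaster concluded that the step should run uphill.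

So how high does the saddle point lie, and on what terms? Here the level is ωB97M-V/def2-TZVP//B3LYP-D3(BJ)/def2-SVP in the gas phase, energies are told in electronic energy and a barrier is measured from the separated molecules, save where something else is named. The calculation places it at a barrier of 33.4 kcal/mol above the separated molecules, in electronic energy at ωB97M-V/def2-TZVP//B3LYP-D3(BJ)/def2-SVP in the gas phase. The blind forecast of 40.0 kcal/mol for the barrier in electronic energy above the separated molecules at ωB97M-V/def2-TZVP//B3LYP-D3(BJ)/def2-SVP in the gas phase came out 6.6 kcal/mol too high.

A sceptic asks next how much of that figure belongs to the chosen level. On the geometries optimised at B3LYP-D3(BJ)/def2-SVP, the saddle point's and those of the minima on both sides, the barrier in electronic energy above the separated molecules in the gas phase comes to 23.4 kcal/mol at B3LYP-D3(BJ)/def2-SVP, 32.8 kcal/mol at B3LYP/6-31G(d), 30.2 kcal/mol at M06-2X/6-31G(d), 32.9 kcal/mol at M06-2X/def2-TZVP and 33.4 kcal/mol at ωB97M-V/def2-TZVP. Each of these can be set against the level that made the geometries. The first comparison is this: from B3LYP-D3(BJ)/def2-SVP to B3LYP/6-31G(d)//B3LYP-D3(BJ)/def2-SVP the barrier, counted from the separated molecules, rises by 9.4 kcal/mol; both barriers are in electronic energy in the gas phase. Next, from B3LYP-D3(BJ)/def2-SVP to M06-2X/6-31G(d)//B3LYP-D3(BJ)/def2-SVP the barrier, counted from the separated molecules, rises by 6.8 kcal/mol; both barriers are in electronic energy in the gas phase. Then, from B3LYP-D3(BJ)/def2-SVP to M06-2X/def2-TZVP//B3LYP-D3(BJ)/def2-SVP the barrier, counted from the separated molecules, rises by 9.5 kcal/mol; both barriers are in electronic energy in the gas phase.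

And what of the surrounding medium? The barrier, counted from the separated molecules, rises by 1.4 kcal/mol on the way from the gas phase into a conductor-like polarizable continuum model of toluene, at B3LYP-D3(BJ)/def2-SVP, in electronic energy. With acetonitrile, the barrier, counted from the separated molecules, rises by 2.3 kcal/mol on the way from the gas phase into a conductor-like polarizable continuum model of acetonitrile, at B3LYP-D3(BJ)/def2-SVP, in electronic energy. Changing the model, the barrier, counted from the separated molecules, rises by 1.4 kcal/mol on the way from the gas phase into the SMD (solvation model based on density) continuum model of acetonitrile, at B3LYP-D3(BJ)/def2-SVP, in electronic energy.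

Where, finally, does the step lead? The path has a reaction energy that comes to 4.4 kcal/mol between the minima at the two ends of the path, in electronic energy at ωB97M-V/def2-TZVP//B3LYP-D3(BJ)/def2-SVP in the gas phase. It also has a reaction energy that comes to 6.1 kcal/mol between the minima at the two ends of the path, in electronic energy at B3LYP-D3(BJ)/def2-SVP in the gas phase. The step shows a reaction energy that comes to 6.8 kcal/mol between the separate, relaxed molecules of the two sides, in electronic energy at ωB97M-V/def2-TZVP//B3LYP-D3(BJ)/def2-SVP in the gas phase. The blind forecast of 3.0 kcal/mol for the reaction energy in electronic energy between the separate, relaxed molecules of the two sides at ωB97M-V/def2-TZVP//B3LYP-D3(BJ)/def2-SVP in the gas phase came out 3.8 kcal/mol too low.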